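In `C[CH:8]=[CH2:6].C[CH2:2][C:7](=O)O>>C[C@@H:8]([CH2:6][C:7](=O)O)[CH2:2]C`, the alkene carbon C8 carries a methyl group and one hydrogen, and it is double-bonded to C6, a methylene end with two hydrogens. On the acid, C7 is the carboxyl carbon, with its carbonyl oxygen and its hydroxyl group, and C2 is the methylene carbon beside it, which carries a methyl group. Comparing the two sides of the arrow, C2-C7 breaks, C2-C8 forms, C7-C6 forms, and C8-C6 drops to a single bond. The alkene therefore enters the carbon-carbon bond between the carboxyl carbon and its neighbour: the carboxyl group ends up on C6, and the ethyl unit made of C2 and its methyl group ends up on C8. As drawn, every hydrogen stays on its carbon, and the carboxyl group keeps its two oxygens. C8 emerges as a stereocentre bearing hydrogen, its original methyl group, the ethyl unit and the methylene carbon C6. At the transition state the reacting atoms C2, C7, C6 and C8 form a ring of four atoms.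

Two conventions apply along the path. Unless something else is named, an energy here is an electronic energy at B3LYP-D3(BJ)/def2-SVP in the gas phase, and a barrier is counted from the complex of the two partners. Charges are IAO charges and bond orders are Wiberg bond orders in the IAO basis. The atom to watch along the path is C7, which exchanges C2 for C6 as its carbon partner. 2% into the stretch of the path in which the bonds change, the electronic energy at B3LYP-D3(BJ)/def2-SVP in the gas phase stands at 34.9 kcal/mol above the complex of the two partners; C2-C8 is 2.64 Å long (bond order 0.01), C7-C6 is 2.18 Å long (0.14), C2-C7 is 1.52 Å long (0.96). Where on the way does the transition state lie? The transition state lies at 51% of the stretch of the path in which the bonds change. How far have the bond changes come there? Judged by how far the bond changes have come at the transition state, 49% on average (under 40% early, over 60% late), the transition state is central; the per cent of the stretch says where it lies on the way, which is another measure. And how high does it stand? The climb comes out as an 89.7 kcal/mol barrier in electronic energy above the complex of the two partners at B3LYP-D3(BJ)/def2-SVP in the gas phase. Beside it stands a 92.0 kcal/mol barrier in electronic energy above the complex of the two partners at ωB97M-V/def2-TZVP//B3LYP-D3(BJ)/def2-SVP in the gas phase. Do the bonds change together or one after the other? Along the path C7-C6 changes before C2-C7, and along the path C2-C8 lags behind C7-C6. C7-C6 is half changed at 29% of the stretch of the path in which the bonds change; C2-C7 is half changed at 55% of that stretch; C2-C8 is half changed at 62% of that stretch. Along the path the bonds change in one stage. Attention then turns to C2 and its new partner C8. 99% into the stretch of the path in which the bonds change, the electronic energy at B3LYP-D3(BJ)/def2-SVP in the gas phase stands at 33.5 kcal/mol above the complex of the two partners; C2-C8 is 1.99 Å long (bond order 0.89), C7-C6 is 1.50 Å long (0.96), C2-C7 is 2.49 Å long (0.03). At 99% of that stretch the path is not yet at its end: the energy there lies 52.9 kcal/mol above the minimum at the product end of the path. Overall, the reaction has a -19.4 kcal/mol reaction energy in electronic energy between the minima at the two ends of the path at B3LYP-D3(BJ)/def2-SVP in the gas phase.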